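`CC[N:8]=[N+:5]=[N-:3].C[C:4]1=[CH:9]C1>>CC[N:8]1[N:5]=[N:3][C@:4]2(C)C[C@H:9]12`

`N#Cc1ccc([N:8]=[N+:5]=[N-:3])cc1.C[C:4]1=[CH:9]C1>>C[C@@:4]12C[C@@H:9]1[N:8](c1ccc(C#N)cc1)[N:5]=[N:3]2`

The two reactions drawn here belong to one class: read from left to right, each is a 1,3-dipolar cycloaddition of an azide to an alkene.

The alkene is the same in the ethyl member and the 4-cyanophenyl member: a methylcyclopropene, a three-membered carbon ring with its double bond between C4 and C9. C4 carries the methyl group, C9 carries a hydrogen, and the third ring carbon is a methylene that takes no part in the bond changes as drawn. The azide end is also the same in both: a chain of three nitrogens, with N8 carrying the substituent, N5 in the middle and N3 at the free end.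

Two new bonds form in each reaction: N8-C9 and N3-C4. The drawing shows the C9-C4 bond dropping to a single bond, and the N8-N5 bond dropping to a single bond as well. No bond is drawn as breaking completely.

The one change is the group on N8, an atom that gains a bond in the reaction. In the ethyl member, N8 is joined to the methylene carbon of a two-carbon chain. In the 4-cyanophenyl member, N8 is joined directly to a benzene ring, and the cyano group stands on the ring position opposite that attachment.

Each product has a new five-membered ring of N8, N5, N3, C4 and C9, with a double bond between N5 and N3. This ring shares the C4-C9 edge with the three-membered ring, and the substituent stays on N8.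

Which barrier is the lower is said only for gaps over 1.0 kcal/mol; electronic energy and the gas phase apply to every barrier here; the two barriers have the same kind of zero: the separated molecules; the energies at both levels rest on the geometries optimised at B3LYP-D3(BJ)/def2-SVP.

For the ethyl member the barrier at B3LYP-D3(BJ)/def2-SVP is 10.5 kcal/mol, for the 4-cyanophenyl member it is 9.4 kcal/mol: the 4-cyanophenyl member has the lower barrier, by 1.1 kcal/mol.

At B3LYP-D3(BJ)/def2-TZVP, the ethyl member has a barrier of 14.0 kcal/mol and the 4-cyanophenyl member one of 12.4 kcal/mol: the two lie 1.6 kcal/mol apart, and the 4-cyanophenyl member has the lower barrier.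

Set against B3LYP-D3(BJ)/def2-SVP, B3LYP-D3(BJ)/def2-TZVP moves the ethyl member's barrier by +3.5 kcal/mol and the 4-cyanophenyl member's by +3.0 kcal/mol; taken as the 4-cyanophenyl member's barrier less the ethyl member's, the gap is -1.1 kcal/mol at B3LYP-D3(BJ)/def2-SVP and -1.6 kcal/mol at B3LYP-D3(BJ)/def2-TZVP, a move of 0.5 kcal/mol.

With 490 pairs of 505 reactions of this class counted, barriers move by 4.1 kcal/mol in the median, gaps by 0.5 kcal/mol, each taken without its sign; in eight of ten pairs the gap moves by 1.0 kcal/mol at most; among the 278 pairs with a called gap at B3LYP-D3(BJ)/def2-SVP the order is the same at B3LYP-D3(BJ)/def2-TZVP for 234, the other way round for none and too close to call for 44; the count takes in this pair too.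

If a further pair of this class is in question, carry the gap over from B3LYP-D3(BJ)/def2-SVP to B3LYP-D3(BJ)/def2-TZVP unchanged and allow 1.0 kcal/mol, which covers eight cases of ten; against a gap's 0.5 kcal/mol, a barrier's own median move is 4.1 kcal/mol: twice as much or more; these numbers leave aside how near either level comes to the truth.

This pair's gap moves by 0.5 kcal/mol, within the allowance of 1.0 kcal/mol; the 4-cyanophenyl member has the lower barrier at B3LYP-D3(BJ)/def2-SVP and at B3LYP-D3(BJ)/def2-TZVP alike: the order holds.

How often such an estimate holds was counted on some computed cases of the class; for further cases it may hold less often.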